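Student: Which bonds break in this step, and what stands on each side of it?

Tutor: Read the drawing through once: `CC(C)C[C:9]1=[CH:1][C:3](=[O:6])[C:8](=[O:4])[O:5]1>>CC(C)C[C:9]([CH:1]=[C:3]=[O:6])=[O:5].[C-:8]#[O+:4]`. As drawn, from left to right, this step is a loss of carbon monoxide from a furan-2,3-dione to an alpha-oxoketene.

The left side holds one molecule, a five-membered ring with a ring oxygen and two adjacent carbonyl groups. An isobutyl group sits on C9, and C1 next to it carries the one hydrogen on the ring. C8 is the carbonyl carbon of the ring ester, with O4 as its carbonyl oxygen, and it is bonded to O5 on one side and to the ketone carbon C3 on the other. These are the two bonds that go: O5-C8 breaks and C8-C3 breaks. No new bond joins atoms that were apart on the left.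

The right side holds two molecules. C8 and O4 make up carbon monoxide: C8-O4 rises to a triple bond, drawn with a formal negative charge on C8 and a formal positive charge on O4. The other molecule is an open chain. O5-C9 rises to a double bond, giving a ketone carbonyl that bears the isobutyl group. C1-C9 drops to a single bond, and C3-C1 rises to a double bond, which makes C1, C3 and O6 the ketene unit at the end of the chain.

In this class one molecule becomes two; both reaction energies are taken between the separate, relaxed molecules of the two sides, the reactant side's energy being taken off the product side's; the geometries, the harmonic frequencies and the energies all come from one level, B3LYP-D3(BJ)/def2-SVP in the gas phase. For this step the calculation gives a reaction energy of 21.5 kcal/mol in electronic energy and of 16.8 kcal/mol with zero-point energy: its correction is -4.7 kcal/mol. Zero-point energy is what vibrations hold even at absolute zero; where one molecule splits, some of its vibrations turn into translation and rotation of the two parts, which takes from the product side's zero-point energy. Class aside, over 8,144 computed steps in which one molecule becomes two, none larger than 24 non-hydrogen atoms, the median correction is -3.8 kcal/mol, four in five from -5.0 kcal/mol to -2.4 kcal/mol; where no class is known, take 3.8 kcal/mol off the electronic reaction energy and keep a margin of 1.4 kcal/mol. -4.3 kcal/mol is the median correction of 350 counted steps of this one class; four in five of them lie from -4.5 kcal/mol to -3.9 kcal/mol; the step told here stands under that range. For a further step of the class: take 4.3 kcal/mol off its electronic reaction energy to obtain the one with zero-point energy; margin 0.4 kcal/mol, as far as that range reaches from the median; a margin here is on the correction alone, not on the reaction energy's own accuracy. For this step the count of molecules alone leads to 17.7 kcal/mol, the calculation to 16.8 kcal/mol: a gap of 0.9 kcal/mol, inside the count's margin of 1.4 kcal/mol. The class's rule yields 21.5 kcal/mol less 4.3 kcal/mol, that is 17.2 kcal/mol, and leaves 0.4 kcal/mol to the computed 16.8 kcal/mol: inside the class's margin of 0.4 kcal/mol; of the two the class's rule lands nearer; since the class's margin is the longer side of the class's range, a step beyond the end nearer the median can still lie inside that margin. This step's electronic reaction energy is better taken from ωB97M-V/def2-TZVP, which on the same geometries gives +14.3 kcal/mol.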